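Take the reaction as drawn, and start with what sits on the atoms that react: `CC[N:7](/[CH:6]=[N:1]/c1cccc([N+](=O)[O-])c1)[C:9](C)=O>>CC/[N:7]=[CH:6]/[N:1](c1cccc([N+](=O)[O-])c1)[C:9](C)=O`. The step drawn here, read from left to right, is a 1,3-shift of an acyl group between the two nitrogens of an amidine.

What do you see on the left? You see a central carbon, C6, that carries one hydrogen and stands between two nitrogens. How do you tell those nitrogens apart? N7 is joined to C6 by a single bond, and it bears an ethyl group and an acetyl group. N1 is joined to C6 by a double bond, and its other neighbour is a benzene ring with a nitro group meta to N1. And the group that moves? Its carbon is C9, the carbonyl carbon of the acetyl group, which carries a methyl group and a doubly bonded oxygen and is bonded to N7 in the reactant.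

Now, which bonds change? C9-N7 breaks, and the new bond C9-N1 forms. Around the central carbon, N7-C6 rises to a double bond, and C6-N1 drops to a single bond. What does each nitrogen bear in the product? N1 carries the acetyl group and the nitrophenyl ring, and N7 carries the ethyl group alone.

One level throughout, B3LYP-D3(BJ)/def2-SVP, gas phase, geometries and harmonic frequencies included; in this class one molecule passes through the saddle point; each barrier is taken from the reactant at its lowest located minimum. At absolute zero the vibrations still hold energy, the zero-point energy; its change up to the saddle point corrects the electronic barrier. This step's barrier is 39.1 kcal/mol in electronic energy and 37.0 kcal/mol with zero-point energy: a correction of -2.1 kcal/mol. -1.8 kcal/mol is the median correction over 86 of the class's steps, and -2.1 kcal/mol to -1.4 kcal/mol holds four in five of them; the step told here lies at the lower end of that range. Expect a further step's barrier with zero-point energy to be its electronic barrier less 1.8 kcal/mol, with a margin of 0.4 kcal/mol, as in at least four of five counted steps of the class. The rule's answer for this step is 37.3 kcal/mol, the calculated barrier 37.0 kcal/mol; they part by 0.3 kcal/mol: inside the margin.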